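Both paths start from the same two molecules, the nitrile oxide `N#C[C:3]#[N+:7][O-:8]` and the alkene `COC(=O)[C:9](NC(C)=O)=[CH2:6]`. C3 carries the cyano group and is joined to N7, and N7 is joined to O8. C9 carries the ester group and the amide nitrogen, while C6 is the methylene end of the double bond. Two bonds form on either path, each running from an end of the nitrile oxide to a carbon of the double bond, and each product holds a ring of five atoms. On both paths C6-C9 drops to a single bond and C3-N7 drops to a double bond. In both products C9 keeps the ester group and the amide nitrogen. At the transition state of each path the reacting atoms form a ring of five atoms, and the ester carbonyl group is s-trans to the reacting C6-C9 double bond.

The paths differ in how those ends are paired. On the substituted carbon at oxygen path, `N#C[C:3]#[N+:7][O-:8].COC(=O)[C:9](NC(C)=O)=[CH2:6]>>COC(=O)[C@@:9]1(NC(C)=O)[O:8][N:7]=[C:3](C#N)[CH2:6]1`, C3-C6 and O8-C9 form: O8 goes to the carbon that holds the ester group, and C3 goes to the methylene end. On the substituted carbon at carbon path, `N#C[C:3]#[N+:7][O-:8].COC(=O)[C:9](NC(C)=O)=[CH2:6]>>COC(=O)[C@:9]1(NC(C)=O)[C:3](C#N)=[N:7][O:8][CH2:6]1`, C3-C9 and O8-C6 form: C3 goes to that same substituted carbon, and O8 goes to the methylene end.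

This fork leaves three questions open. How far have the two new bonds come at each transition state, and have they come equally far? How high is each barrier? And which property of the two transition states goes with the barrier?

The bonds come first. Here by bond order is meant the Wiberg bond order in the IAO basis, at B3LYP-D3(BJ)/def2-SVP. Begin with the pairing that puts O8 on C9. C3-C6 stands at 28% of its change in bond order at the transition state of the substituted carbon at oxygen path, while O8-C9 stands at 11% of its change in bond order. On average the two forming bonds stand at 20% of their change in bond order. Now take the other pairing, which puts O8 on C6. C3-C9 stands at 28% of its change in bond order at the transition state of the substituted carbon at carbon path, while O8-C6 stands at 32% of its change in bond order. On average the two forming bonds stand at 30% of their change in bond order.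

With both transition states described, the question of height comes next. What follows is electronic energy at ωB97M-V/def2-TZVP on geometries from B3LYP-D3(BJ)/def2-SVP in the gas phase wherever nothing else is named, with each barrier counted from the separated molecules. In the calculation, going from the substituted carbon at carbon path to the substituted carbon at oxygen path lowers the barrier in electronic energy above the separated molecules at ωB97M-V/def2-TZVP//B3LYP-D3(BJ)/def2-SVP in the gas phase by 6.8 kcal/mol, from 15.2 kcal/mol to 8.4 kcal/mol. The substituted carbon at oxygen path is favoured over the substituted carbon at carbon path, of the paths computed. A second pair of barriers comes with the geometries themselves: the barrier in electronic energy above the separated molecules at B3LYP-D3(BJ)/def2-SVP in the gas phase on the substituted carbon at oxygen path, 4.0 kcal/mol, is lower than that on the substituted carbon at carbon path, 11.9 kcal/mol. The two sides of each reaction form a separate matter from the transition states: the reaction energy in electronic energy between the separate, relaxed molecules of the two sides at ωB97M-V/def2-TZVP//B3LYP-D3(BJ)/def2-SVP in the gas phase on the substituted carbon at carbon path, -44.8 kcal/mol, is higher than that on the substituted carbon at oxygen path, -50.3 kcal/mol.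

What sets the two transition states apart? One place to look is the balance between the two new bonds within each structure. At the transition state of the substituted carbon at oxygen path, C3-C6 is further along than O8-C9, whereas at the transition state of the substituted carbon at carbon path, O8-C6 and C3-C9 are about equally far along. Expressed as one number for each path, the synchronicity at the transition state of the substituted carbon at oxygen path, 0.58, is smaller than that at the transition state of the substituted carbon at carbon path, 0.93. As to position along the path, the transition state is early in both paths. For the extent of bond formation, the mean share of their change in bond order that the two forming bonds have made at the transition state of the substituted carbon at oxygen path, 20%, is smaller than that at the transition state of the substituted carbon at carbon path, 30%. Does the mean share of change in bond order go along with the barrier here?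

In this pair the lower barrier in electronic energy above the separated molecules at ωB97M-V/def2-TZVP//B3LYP-D3(BJ)/def2-SVP in the gas phase goes with the smaller mean share of their change in bond order that the two forming bonds have made at the transition state.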